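Take the two molecules as drawn, and look at what sits on and next to the reacting atoms: `C/[CH:6]=[CH:7]/[CH:4]=[CH2:5].c1cc(C[CH:1]=[O:9])ccn1>>C[C@H:6]1[CH:7]=[CH:4][CH2:5][C@H:1](Cc2ccncc2)[O:9]1`. On the left you have four carbons in a row, C5, C4, C7 and C6, with double bonds at C5-C4 and C7-C6. C5 is a methylene end, and C6 carries a methyl group. On the right, C1 is an aldehyde carbon, double-bonded to O9. What hangs on C1? A methylene group, and that methylene links C1 to a pyridine ring.

Which bonds change? C5-C1 forms and C6-O9 forms, and these two new bonds close a ring of six atoms in the product, with the methyl group on C6 and the methylene with its pyridine ring on C1. C1-O9 drops to a single bond, C5-C4 drops to a single bond and C7-C6 drops to a single bond, while C4-C7 rises to a double bond. As drawn, from left to right, this step is a hetero-Diels-Alder reaction of a diene with a heterodienophile.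

Where was the geometry found? The saddle point and the minima on both sides were optimised at B3LYP-D3(BJ)/def2-SVP, and at the saddle point the reacting atoms form a ring of six atoms, with an exo shape. The two further levels you meet here, M06-2X/6-31G(d) and M06-2X/def2-TZVP, are single points on those same geometries. That leaves you two open questions. What does each change of level do to the barrier? And how high is the barrier at each level? The level is B3LYP-D3(BJ)/def2-SVP in the gas phase, the energies are given in electronic energy and a barrier is counted from the separated molecules, unless something else is named.

Take the levels one basis set after the other. Begin with the first of the two single points: from B3LYP-D3(BJ)/def2-SVP to M06-2X/6-31G(d)//B3LYP-D3(BJ)/def2-SVP the barrier, counted from the separated molecules, rises by 2.2 kcal/mol; both barriers are in electronic energy in the gas phase. Now the second: from B3LYP-D3(BJ)/def2-SVP to M06-2X/def2-TZVP//B3LYP-D3(BJ)/def2-SVP the barrier, counted from the separated molecules, rises by 6.0 kcal/mol; both barriers are in electronic energy in the gas phase.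

With those shifts in hand, how high is the barrier itself? The barrier in electronic energy above the separated molecules in the gas phase, always with the saddle point and the minima on both sides as optimised at B3LYP-D3(BJ)/def2-SVP, comes to 15.2 kcal/mol at B3LYP-D3(BJ)/def2-SVP, 17.4 kcal/mol at M06-2X/6-31G(d) and 21.2 kcal/mol at M06-2X/def2-TZVP.

What lies between the two sides of the reaction, the separate molecules on the left and the ring on the right? The calculation puts the step at a reaction energy of -28.5 kcal/mol at B3LYP-D3(BJ)/def2-SVP in the gas phase, in electronic energy, between the separate, relaxed molecules of the two sides. At the first single point, the step comes to a reaction energy of -35.3 kcal/mol at M06-2X/6-31G(d)//B3LYP-D3(BJ)/def2-SVP in the gas phase, in electronic energy, between the separate, relaxed molecules of the two sides. At the second, it comes to a reaction energy of -29.5 kcal/mol at M06-2X/def2-TZVP//B3LYP-D3(BJ)/def2-SVP in the gas phase, in electronic energy, between the separate, relaxed molecules of the two sides.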